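`CC(=O)c1ccc(-[c:4]2[n:2][n:7][cH:3][n:10][n:8]2)cc1.[CH:1]#[CH:11]`

Groups first. C4 of the six-membered ring carries a phenyl ring with an acetyl group para to it, and C3, straight across the ring, carries one hydrogen. That ring holds four nitrogens and two carbons, in the order C4, N2, N7, C3, N10, N8, and the four nitrogens bear no substituents. The other molecule is acetylene, with one hydrogen on each of C1 and C11. Written out, the step is `CC(=O)c1ccc(-[c:4]2[n:2][n:7][cH:3][n:10][n:8]2)cc1.[CH:1]#[CH:11]>>CC(=O)c1ccc([C@:4]23[N:2]=[N:7][C@H:3]([N:10]=[N:8]2)[CH:11]=[CH:1]3)cc1`. The step drawn here, read from left to right, is a Diels-Alder reaction of an azine with an alkyne.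

Two bonds form, C4-C1 and C3-C11, and they join the two opposite ring carbons to the two alkyne carbons. Within the ring, C4-N2, C4-N8, N7-C3 and N10-C3 each drop to a single bond, while N2-N7 and N8-N10 each rise to a double bond. C1-C11, triple in acetylene, drops to a double bond. New in the product is a bicyclic skeleton: C4 and C3 are its bridgeheads, linked by three bridges of two atoms each, namely N2-N7, N8-N10 and C1-C11. C4 now bears the phenyl ring, N2, N8 and C1. C3 now bears its hydrogen, N7, N10 and C11. Each bridgehead has four single bonds.

B3LYP-D3(BJ)/def2-SVP for energies, geometries and harmonic frequencies alike, ideal gases at 298.15 K and 1 atm each; in this class two molecules meet at the saddle point, and barriers count from the separated molecules. A free energy of activation holds more than the electronic barrier: the changes in zero-point energy and thermal enthalpy, and the entropy change times minus the temperature. This step's correction, +11.8 kcal/mol, is the barrier in free energy, 25.8 kcal/mol, less the electronic barrier, 14.0 kcal/mol. At the saddle point the two partners travel and tumble as one body; the free motion that is lost shows in the entropy term, +11.8 kcal/mol by itself. The median of the corrections over 182 counted steps of this class is +14.5 kcal/mol; between +12.5 kcal/mol and +16.4 kcal/mol lie four of five; the step told here lies under that range. A margin of 2.0 kcal/mol around the electronic barrier plus 14.5 kcal/mol took in at least four in five of these steps: keep it for a further step. The rule's answer for this step is 28.5 kcal/mol, the calculated barrier 25.8 kcal/mol; they part by 2.7 kcal/mol: outside the margin.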